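`C[c:1]1[n:11][n:9][cH:4][n:6][n:7]1.CC/[CH:8]=[CH:10]/C=O>>CC[C@H:8]1[C@@:1]2(C)[N:11]=[N:9][C@H:4]([N:6]=[N:7]2)[C@@H:10]1C=O`

`C[c:1]1[n:11][n:9][cH:4][n:6][n:7]1.O=C/[CH:10]=[CH:8]/C(F)(F)F>>C[C@@:1]12[N:11]=[N:9][C@@H:4]([N:6]=[N:7]1)[C@@H:10](C=O)[C@@H:8]2C(F)(F)F`

Taken from left to right as drawn, each of the two reactions is a Diels-Alder reaction of an azine with an alkene or allene.

The single change between the two structures is the group on C8: an ethyl group in the ethyl member, a trifluoromethyl group in the trifluoromethyl member. The left-hand side of each reaction holds two separate molecules. One is the same in both members: a six-membered ring of C1, N11, N9, C4, N6 and N7, with a methyl group on C1 and a hydrogen on C4. The other is an open-chain alkene with the double bond C8-C10, an aldehyde group on C10 and the varied group on C8. The right-hand side of each reaction holds one bicyclic molecule, in which three two-atom bridges join C1 and C4: N11-N9, N7-N6 and C8-C10. C1-C8 and C4-C10 are the two new bonds, and no bond between two atoms of the left-hand side is gone. Each of C1-N7, C1-N11, N6-C4 and N9-C4 drops to a single bond, and C8-C10 drops to a single bond as well. N7-N6 rises to a double bond, and N11-N9 rises to a double bond. The varied group stands on an atom whose bonds change: on the left-hand side C8 is an end of the double bond, and on the right-hand side C8 is bonded to C1 and to C10.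

Reaction energies are ranked with their signs, the more negative being the lower, and not ranked at 1.0 kcal/mol or less apart; for both members the reaction energy is taken between the separate, relaxed molecules of the two sides, right-hand side less left-hand side; neither the level nor the medium changes: each number is a reaction energy at B3LYP-D3(BJ)/def2-SVP in the gas phase; the structures of reactants and products were optimised once, at B3LYP-D3(BJ)/def2-SVP, and their harmonic frequencies come from that level too; in the zero-point-corrected energy each molecule's electronic energy is raised by the zero-point energy of its harmonic vibrations. Taken in electronic energy, the reaction energy is -16.6 kcal/mol in the ethyl member's case and -19.8 kcal/mol in the trifluoromethyl member's: a difference of 3.2 kcal/mol, and the trifluoromethyl member lies lower. In the zero-point-corrected energy the ethyl member shows a reaction energy of -12.5 kcal/mol, the trifluoromethyl member one of -15.9 kcal/mol: the trifluoromethyl member is lower in reaction energy by 3.4 kcal/mol. The difference, the trifluoromethyl member's reaction energy less the ethyl member's, is itself a reaction energy: that of a formal exchange, the trifluoromethyl member's reaction run forwards and the ethyl member's run backwards. On going from electronic energy to the zero-point-corrected energy the reaction energy of the ethyl member shifts by +4.1 kcal/mol, the one of the trifluoromethyl member by +3.9 kcal/mol; that takes the difference from -3.2 kcal/mol to -3.4 kcal/mol: a change of 0.2 kcal/mol. The count for this class covers 319 pairs built from 277 reactions: one reaction energy shifts by 4.3 kcal/mol and a pair's difference by 0.3 kcal/mol (median sizes); in eight pairs out of ten the difference changes by 0.6 kcal/mol at most; a lower member is named in electronic energy in 233 pairs; in the zero-point-corrected energy that member stays lower in 214, gives way in none, and the call is too close in 19; this pair was itself counted for the class. On a further pair from this class, the difference in electronic energy serves as the estimate in the zero-point-corrected energy, to within 0.6 kcal/mol eight times out of ten; of the 233 ranked pairs the ranking survives in 214; single reaction energies are shifted at least twice as much, 4.3 kcal/mol against 0.3 kcal/mol in the median; what is measured is the change of the kind of energy, not the error of the harmonic treatment. This pair: a change of 0.2 kcal/mol in the difference, within the 0.6 kcal/mol that covers eight pairs in ten; the trifluoromethyl member stays the lower member, in electronic energy and in the zero-point-corrected energy.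

How often such an estimate holds was counted on some computed cases of the class; for further cases it may hold less often.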